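What barrier does the calculation give for the step `ClC(Cl)(Cl)[C:4]([O:5][C@H:6](c1ccco1)[CH:2]=[CH2:9])=[NH:7]>>ClC(Cl)(Cl)[C:4](=[O:5])[NH:7][CH2:9]/[CH:2]=[CH:6]\c1ccco1`, and how far does that number differ from level to level?

The bond N7-C9 has to form and the bond O5-C6 has to break. In the reactant, C4 carries the trichloromethyl group and is joined to O5 by a single bond and to N7 by a double bond. O5 is bound to C6, which bears the furan ring and a chain of two further carbons, C2 and C9, with a double bond between them. The new bond joins N7 to the terminal carbon C9. Around the chain, C6-C2 rises to a double bond and C2-C9 drops to a single bond. Around C4, C4-O5 rises to a double bond and N7-C4 drops to a single bond. As drawn, from left to right, this step is a [3,3]-sigmatropic rearrangement of an allylic imidate to an amide (the Overman type).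

The saddle point and the minima on both sides were optimised at B3LYP-D3(BJ)/def2-SVP in the gas phase, and every other level named below is a single point on those structures. At the saddle point the reacting atoms form a ring of six atoms, a chair. What does each other level do to the barrier? And how high is the barrier at each level? What follows is electronic energy at B3LYP-D3(BJ)/def2-SVP in the gas phase, with each barrier counted from the reactant at its lowest located minimum, wherever nothing else is named.

Begin with one functional and a change of basis set: going from B3LYP-D3(BJ)/def2-SVP to B3LYP-D3(BJ)/6-31G(d)//B3LYP-D3(BJ)/def2-SVP, in electronic energy in the gas phase, lowers the barrier, counted from the reactant at its lowest located minimum, by 1.8 kcal/mol. With that second basis set kept and the functional changed, going from B3LYP-D3(BJ)/def2-SVP to M06-2X/6-31G(d)//B3LYP-D3(BJ)/def2-SVP, in electronic energy in the gas phase, raises the barrier, counted from the reactant at its lowest located minimum, by 9.5 kcal/mol. The next level keeps this new functional on a third basis set, and going from B3LYP-D3(BJ)/def2-SVP to M06-2X/def2-TZVP//B3LYP-D3(BJ)/def2-SVP, in electronic energy in the gas phase, raises the barrier, counted from the reactant at its lowest located minimum, by 10.1 kcal/mol. Two further levels return to the basis set of the geometry's own level and change the functional. For the first of them, going from B3LYP-D3(BJ)/def2-SVP to PBE0-D3(BJ)/def2-SVP//B3LYP-D3(BJ)/def2-SVP, in electronic energy in the gas phase, raises the barrier, counted from the reactant at its lowest located minimum, by 5.0 kcal/mol. For the second, going from B3LYP-D3(BJ)/def2-SVP to ωB97X-D/def2-SVP//B3LYP-D3(BJ)/def2-SVP, in electronic energy in the gas phase, raises the barrier, counted from the reactant at its lowest located minimum, by 9.2 kcal/mol.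

The barriers themselves come in the same order of levels, headed by the geometry's own. Level after level on the same structures (the saddle point and the minima on both sides, from B3LYP-D3(BJ)/def2-SVP), the barrier in electronic energy above the reactant at its lowest located minimum in the gas phase reads 23.8 kcal/mol at B3LYP-D3(BJ)/def2-SVP, 22.0 kcal/mol at B3LYP-D3(BJ)/6-31G(d), 33.3 kcal/mol at M06-2X/6-31G(d), 33.9 kcal/mol at M06-2X/def2-TZVP, 28.8 kcal/mol at PBE0-D3(BJ)/def2-SVP and 33.0 kcal/mol at ωB97X-D/def2-SVP.

There remains the energy between the two ends of the step, with the product as drawn on the right. At the geometry's own level the calculation places the step at a -28.1 kcal/mol reaction energy at B3LYP-D3(BJ)/def2-SVP in the gas phase, in electronic energy, between the reactant and the product, each at its lowest located minimum. The change of basis set within the same functional brings a -26.9 kcal/mol reaction energy at B3LYP-D3(BJ)/6-31G(d)//B3LYP-D3(BJ)/def2-SVP in the gas phase, in electronic energy, between the reactant and the product, each at its lowest located minimum. The next two levels carry a -23.6 kcal/mol reaction energy at M06-2X/6-31G(d)//B3LYP-D3(BJ)/def2-SVP in the gas phase, in electronic energy, between the reactant and the product, each at its lowest located minimum and a -22.3 kcal/mol reaction energy at M06-2X/def2-TZVP//B3LYP-D3(BJ)/def2-SVP in the gas phase, in electronic energy, between the reactant and the product, each at its lowest located minimum. The remaining two carry a -28.7 kcal/mol reaction energy at PBE0-D3(BJ)/def2-SVP//B3LYP-D3(BJ)/def2-SVP in the gas phase, in electronic energy, between the reactant and the product, each at its lowest located minimum and a -27.4 kcal/mol reaction energy at ωB97X-D/def2-SVP//B3LYP-D3(BJ)/def2-SVP in the gas phase, in electronic energy, between the reactant and the product, each at its lowest located minimum.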